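`C[Si](C)(C)C[C@H:1]1[CH:2]=[CH:4][CH2:8][S:6]1(=O)=O>>C[Si](C)(C)C/[CH:1]=[CH:2]/[CH:4]=[CH2:8].O=[S:6]=O`

`CC(C)(C)[C@@H:1]1[CH:2]=[CH:4][CH2:8][S:6]1(=O)=O>>CC(C)(C)/[CH:1]=[CH:2]/[CH:4]=[CH2:8].O=[S:6]=O`

Read from left to right, both reactions drawn here are of one class: each is a cheletropic loss of sulfur dioxide from a 3-sulfolene to a diene.

The single change between the two structures is the group on C1: the (trimethylsilyl)methyl member carries a (trimethylsilyl)methyl group there, the tert-butyl member a tert-butyl group. Each reactant is a five-membered cyclic sulfone with one carbon-carbon double bond in the ring. Around that ring, S6 is bonded to C1 and to C8, C1 to C2, C2 to C4 by the double bond, and C4 to C8; S6 also bears two oxygen atoms. The changed group stands directly on C1, an atom that loses a bond in the reaction. In the (trimethylsilyl)methyl member, a methylene carbon links C1 to a silicon atom bearing three methyl groups; in the tert-butyl member, a carbon bearing three methyl groups is bonded to C1. In both reactions, C1-S6 and C8-S6 break, and no bond forms between atoms that were unbonded. C1-C2 rises to a double bond, C4-C8 rises to a double bond, and C2-C4 drops to a single bond. One product of each reaction is sulfur dioxide, made up of S6 and its two oxygen atoms. The other is an open-chain diene with the carbon chain C1, C2, C4, C8, which ends in a methylene group at C8.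

The barriers are told in electronic energy, all of them at B3LYP-D3(BJ)/def2-SVP; both media are asked on one set of geometries, optimised in the gas phase; no lower barrier is named where the two lie within 1.0 kcal/mol; a barrier means, for both members, the height above the reactant at its lowest located minimum.

The barriers in the gas phase are 17.3 kcal/mol for the (trimethylsilyl)methyl member and 18.3 kcal/mol for the tert-butyl member; the gap, 1.0 kcal/mol, is too close to call.

The (trimethylsilyl)methyl member's barrier stands at 16.7 kcal/mol and the tert-butyl member's at 19.1 kcal/mol in a conductor-like polarizable continuum model of acetonitrile; the gap is 2.4 kcal/mol, and the lower barrier is the (trimethylsilyl)methyl member's.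

Going from the gas phase to the conductor-like model of acetonitrile, the barrier of the (trimethylsilyl)methyl member moves by -0.6 kcal/mol, that of the tert-butyl member by +0.8 kcal/mol; the gap between the two, counted as the tert-butyl member's barrier less the (trimethylsilyl)methyl member's, changes from +1.0 kcal/mol to +2.4 kcal/mol, by 1.4 kcal/mol.

Over 397 counted pairs, made of 293 reactions of this class, a gap moves by 0.7 kcal/mol in the median where a barrier moves by 0.9 kcal/mol (sizes alone), and by 1.5 kcal/mol or less in eight pairs of ten; where the gap is called in the gas phase, in 225 pairs, the order holds in the conductor-like model of acetonitrile in 173, turns in 1 and is too close to call in 51; the count holds this pair too.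

For a further pair of this class, the gap in the conductor-like model of acetonitrile is usually found within 1.5 kcal/mol of the gap in the gas phase; the barriers themselves move somewhat further: 0.9 kcal/mol in the median against 0.7 kcal/mol, less than twice as far; none of these numbers says how accurate the continuum model is.

The gap of this pair moves by 1.4 kcal/mol, which lies within the 1.5 kcal/mol of eight in ten; in the gas phase the two are too close to call; in the conductor-like model of acetonitrile the (trimethylsilyl)methyl member has the lower barrier.

How often such an estimate holds was counted on some computed cases of the class; for further cases it may hold less often.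

The gas-phase barriers are better taken from ωB97M-V/def2-TZVP, which on the same geometries gives 30.6 kcal/mol for the (trimethylsilyl)methyl member and 31.0 kcal/mol for the tert-butyl member.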